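Trust only what the drawing can prove. At the reactant end of the path stand two molecules, and nothing links them yet. The first is `C[N-:3][N+:8]#[C:9]C(F)(F)F`. Its chain runs from a methyl group on N3 to N8 and on to C9, and C9 carries the trifluoromethyl group. N3 bears the formal negative charge, N8 the formal positive charge, and N8 and C9 are joined by a triple bond as drawn. The second is `C[C:2](C1OCCO1)=[CH2:7]`. Its double bond joins C2 to the methylene end C7, and C2 also carries a methyl group and a five-membered ring that holds two oxygen atoms.

The whole step is drawn as `C[N-:3][N+:8]#[C:9]C(F)(F)F.C[C:2](C1OCCO1)=[CH2:7]>>C[N:3]1[N:8]=[C:9](C(F)(F)F)[CH2:7][C@:2]1(C)C1OCCO1`. As drawn, from left to right, this step is a 1,3-dipolar cycloaddition of a nitrile imine to an alkene.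

Now count what the drawing demands. Two bonds form: C9-C7 and N3-C2. C7-C2 drops to a single bond. C9-N8 is drawn triple on the left and double on the right. N3-N8 is drawn single on both sides, and the formal charges on N3 and N8 are gone on the right. The product as drawn carries a second five-membered ring. N3, N8, C9, C7 and C2 are its members. On the right, C2 is bonded to N3, C7, the methyl group and the oxygen-bearing ring.

Distances and energies lie beyond a drawing; for those the calculation has to speak. What follows is electronic energy at B3LYP-D3(BJ)/def2-SVP in the gas phase, with each barrier counted from the complex of the two partners, wherever nothing else is named. The bond orders are of Wiberg's kind, in the IAO basis.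

Take the pairs that must join, C9 with C7 and N3 with C2: how far apart do they stand, and at what energy? 24% of the way along the stretch of the path in which the bonds change, the electronic energy at B3LYP-D3(BJ)/def2-SVP in the gas phase lies 9.4 kcal/mol above the complex of the two partners; C9-C7 measures 2.45 Å (bond order 0.16), N3-C2 measures 2.60 Å (0.11).

Where does the transition state lie? The transition state is reached at 30% of the stretch of the path in which the bonds change.

How high does it stand? The calculation gives a 9.6 kcal/mol barrier in electronic energy above the complex of the two partners at B3LYP-D3(BJ)/def2-SVP in the gas phase. Beside it stands an 11.7 kcal/mol barrier in electronic energy above the complex of the two partners at ωB97M-V/def2-TZVP//B3LYP-D3(BJ)/def2-SVP in the gas phase.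

Is that saddle point early or late by bond order? The two forming bonds have made 19% of their change in bond order at the transition state, on average: by that measure (under 40% early, over 60% late) it is early; where it lies on the way, in per cent of the stretch, is another measure. The path runs in one stage.

What do C9-C7 and N3-C2 measure toward the product side of the path? 99% of the way along the stretch of the path in which the bonds change, the electronic energy at B3LYP-D3(BJ)/def2-SVP in the gas phase lies 44.0 kcal/mol below the complex of the two partners; C9-C7 measures 1.55 Å (bond order 0.98), N3-C2 measures 1.67 Å (0.86).

From the point at 99% of that stretch the energy has 19.4 kcal/mol yet to fall to the minimum at the product end of the path. The step as a whole has a reaction energy that comes to -63.4 kcal/mol in electronic energy between the minima at the two ends of the path at B3LYP-D3(BJ)/def2-SVP in the gas phase.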